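`C[C:4]#[N+:3][CH2-:2].COC[N:8]=[CH2:1]`

Read the drawing at the reacting atoms: C4 carries a methyl group, N8 carries a methoxymethyl group, and C1 and C2 are methylene ends with hydrogens alone: `C[C:4]#[N+:3][CH2-:2].COC[N:8]=[CH2:1]>>COC[N:8]1[CH2:2][N:3]=[C:4](C)[CH2:1]1`. As drawn, from left to right, this step is a 1,3-dipolar cycloaddition of a nitrile ylide to an imine. On the left stand two separate molecules. The ylide is a chain of three atoms, with a formal minus charge on C2, a formal plus charge on N3 and a carbon-nitrogen triple bond out to C4. The imine has a double bond between C1 and N8. On the right stands one molecule with no formal charges, built on a five-membered ring of two nitrogens and three carbons. Two bonds are new: C4-C1 forms, joining a ylide carbon to the imine carbon, and C2-N8 forms, joining the other ylide carbon to the imine nitrogen. The C1-N8 double bond drops to a single bond, and the triple bond of the ylide is a double bond in the ring. Each reaction energy is taken between the separate, relaxed molecules of the two sides; the geometries come from B3LYP-D3(BJ)/def2-SVP and stay the same at both levels; all energies are electronic energies in the gas phase. From B3LYP-D3(BJ)/def2-SVP to ωB97M-V/def2-TZVP this step's reaction energy goes from -67.0 kcal/mol to -72.3 kcal/mol, a shift of -5.3 kcal/mol. Among the 45 steps counted for this class, the shift has a median of -4.8 kcal/mol, eight of ten from -5.6 kcal/mol to -3.9 kcal/mol; this step, one of those counted, lies inside that span. On a further step of the class, the class's rule gives that step's reaction energy at ωB97M-V/def2-TZVP as the one at B3LYP-D3(BJ)/def2-SVP less 4.8 kcal/mol, with a margin of 0.9 kcal/mol, that span's farthest reach from its median; such a margin covers the move from one level to the other and says nothing of the error left at the second. Worked on this step, -67.0 kcal/mol less 4.8 kcal/mol makes -71.8 kcal/mol, against -72.3 kcal/mol at ωB97M-V/def2-TZVP, 0.5 kcal/mol away, inside the margin.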